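Start with the groups in the drawing: `COC(OC)[C@@H:3]([C:4](C)=[O:8])[SiH:6](C)C>>COC(OC)/[CH:3]=[C:4](/C)[O:8][SiH:6](C)C`. On the left, C3 carries one hydrogen, a dimethoxymethyl group, the carbonyl carbon C4 and the silicon Si6, and it is drawn as a stereocentre. C4 bears a methyl group and a double bond to O8, while Si6 bears one hydrogen and two methyl groups. The step drawn here, read from left to right, is a 1,3-shift of a silyl group from carbon to oxygen.

The left-hand molecule is a ketone with silicon on the carbon next to its carbonyl group. The right-hand molecule is a silyl enol ether, an isomer of the left-hand one. On the product side the Si6-O8 bond is new and the Si6-C3 bond is gone: Si6 passes from C3 to O8. C3-C4 rises to a double bond, and C4-O8 drops to a single bond. O8, the carbonyl oxygen on the left, links C4 to Si6 on the right through two single bonds. C3 is drawn on the right with three partners and carries no stereocentre label. The new double bond is drawn with the methyl group on C4 and the dimethoxymethyl group on C3 on opposite sides.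

Only the level of the energy changes: the geometries are those of B3LYP-D3(BJ)/def2-SVP; the energies are electronic, in the gas phase; reaction energies are differences between the reactant and the product, each at its lowest located minimum. This step's reaction energy reads -6.8 kcal/mol at B3LYP-D3(BJ)/def2-SVP and -8.8 kcal/mol at B3LYP-D3(BJ)/def2-TZVP; the shift is -2.0 kcal/mol. In this class, with 203 steps counted, the median shift is -2.5 kcal/mol and eight of ten fall between -3.3 kcal/mol and -1.8 kcal/mol; among those counted, this step lies inside that span. On a further step of the class, the estimate of the reaction energy at B3LYP-D3(BJ)/def2-TZVP is the value at B3LYP-D3(BJ)/def2-SVP less 2.5 kcal/mol; the margin is 0.8 kcal/mol, as far as that span reaches from the median; that margin is on the change of level alone. On this step: -6.8 kcal/mol less 2.5 kcal/mol gives -9.3 kcal/mol; at B3LYP-D3(BJ)/def2-TZVP the calculation gives -8.8 kcal/mol, 0.5 kcal/mol away, inside the margin.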